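Which bonds have to be made and broken in `C[Si](C)(C)C[CH2:2][C:5](=O)[CH:6]=[N+:7]=[N-:4]>>C[Si](C)(C)C[CH2:2][CH:6]=[C:5]=O.[N:7]#[N:4]`? One bond forms, C2-C6, and two break, C2-C5 and C6-N7.

The step drawn here, read from left to right, is a Wolff rearrangement.

What is the molecule on the left? It is a single diazo ketone. Silicon carries three methyl groups and a methylene carbon. That carbon is joined to C2, itself a methylene carbon, and C2 is joined to the carbonyl carbon C5. C5 is also joined to C6, which carries one hydrogen and the diazo unit. In that unit, N7 stands next to C6 with a positive formal charge, and N4 stands at the end with a negative one.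

What stands on the right? There are two separate molecules: the ketene `C[Si](C)(C)CCC=C=O` and dinitrogen, `[N:7]#[N:4]`, which holds N7 and N4.

What is new at the reacting atoms of the ketene? C6 carries C2 and its hydrogen, and C5-C6 rises to a double bond. C5 has two neighbours, C6 and the oxygen, and it is doubly bonded to each.

What is new at the nitrogens? N7-N4 rises to a triple bond, and neither atom bears a formal charge.

Both levels are run on one set of geometries, from B3LYP-D3(BJ)/def2-SVP; each reaction energy is taken between the separate, relaxed molecules of the two sides; the energies are electronic, in the gas phase.

For this step the calculation gives a reaction energy of -24.6 kcal/mol at B3LYP/def2-SVP and of -20.8 kcal/mol at B3LYP-D3(BJ)/def2-SVP; that is a shift of +3.8 kcal/mol.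

Among the 110 steps counted for this class, shifts run from +2.1 kcal/mol to +3.8 kcal/mol in eight cases of ten, with a median of +3.0 kcal/mol; among those counted, this step lies at the upper end of that span.

On a further step of the class, add 3.0 kcal/mol to the value at B3LYP/def2-SVP, and the result estimates that step's reaction energy at B3LYP-D3(BJ)/def2-SVP, allowing 0.9 kcal/mol (how far that span reaches from its median); it is the shift's spread that the margin measures: how near either level comes to the true value is another matter.

This step by the rule: -24.6 kcal/mol plus 3.0 kcal/mol comes to -21.6 kcal/mol, where B3LYP-D3(BJ)/def2-SVP gives -20.8 kcal/mol, a gap of 0.8 kcal/mol, inside the margin. On the same geometries the more reliable ωB97M-V/def2-TZVP gives this step a reaction energy of -33.4 kcal/mol.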